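`O=[c:3]1[o:8][c:7](-c2ccc(Oc3ccccc3)s2)[n:2][s:1]1`

The reacting ring is five-membered and runs S1, N2, C7, O8, C3 and back to S1. C7 carries a thiophene ring, which in turn bears a phenoxy group, and C7 is also bonded to N2 and O8. C3 carries an exocyclic oxygen as a carbonyl group and sits between O8 and S1. The reaction as drawn is `O=[c:3]1[o:8][c:7](-c2ccc(Oc3ccccc3)s2)[n:2][s:1]1>>O=[C:3]=[O:8].c1ccc(Oc2ccc([C:7]#[N+:2][S-:1])s2)cc1`. The step drawn here, read from left to right, is a loss of carbon dioxide from a 1,3,4-oxathiazol-2-one to a nitrile sulfide. Two ring bonds break, C7-O8 and S1-C3. C3, O8 and the exocyclic oxygen leave as carbon dioxide. On the right, C7 and N2 are drawn with a triple bond, and S1 stands on N2 as the terminal sulfur.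

The forecaster reasoned that the ring would give up delocalization on opening and that the nitrile sulfide would be a high-energy species. It expected the thiophene ring on C7 to lower the barrier slightly. The forecaster inferred a figure for the barrier from these points. The forecaster reasoned that S1-C3 would stretch first, since that bond should be the longer and weaker one. Sulfur should also tolerate the developing negative charge well. C7-O8 would lag and give way as the triple bond between C7 and N2 developed. The forecaster judged that the transition state would lie roughly midway. The forecaster assumed that the path would run in one continuous stage with no intermediate.

The path itself comes next, and the bonds to follow along it are C7-O8 and S1-C3. Unless something else is named, an energy here is an electronic energy at B3LYP-D3(BJ)/def2-SVP in the gas phase, and a barrier is counted from the minimum at the reactant end of the path. The bond orders are of Wiberg's kind, in the IAO basis and the charges are IAO charges. Take the lengths and orders of C7-O8 and S1-C3: 3% into the stretch of the path in which the bonds change, the electronic energy at B3LYP-D3(BJ)/def2-SVP in the gas phase stands at 10.1 kcal/mol above the minimum at the reactant end of the path; C7-O8 is 1.48 Å long (bond order 0.92), S1-C3 is 1.84 Å long (0.97).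

Where does the transition state lie? The transition state lies at 46% of the stretch of the path in which the bonds change. As to the place of this saddle point, the blind forecast that the transition state would be central holds: judged by how far the bond changes have come, the transition state is central. The climb to it comes out as a 33.4 kcal/mol barrier in electronic energy above the minimum at the reactant end of the path at B3LYP-D3(BJ)/def2-SVP in the gas phase. Beside it stands a 40.3 kcal/mol barrier in electronic energy above the minimum at the reactant end of the path at ωB97M-V/def2-TZVP//B3LYP-D3(BJ)/def2-SVP in the gas phase. On the height, the blind forecast of 32.0 kcal/mol for the barrier in electronic energy above the minimum at the reactant end of the path at B3LYP-D3(BJ)/def2-SVP in the gas phase came out 1.4 kcal/mol too low, which counts as a hit.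

Do C7-O8 and S1-C3 change together or one after the other? The blind forecast that S1-C3 would change before C7-O8 along the path does not hold: along the path C7-O8 changes before S1-C3. C7-O8 reaches half of its change at 30% of the stretch of the path in which the bonds change, while S1-C3 reaches half of its change at 50% of that stretch. At the transition state, S1-C3 is less advanced than C7-O8. For the shape of the whole path, the blind forecast that the path would run in one stage holds: along the path the bonds change in one stage.

Back to C7-O8 and S1-C3: 97% into the stretch of the path in which the bonds change, the electronic energy at B3LYP-D3(BJ)/def2-SVP in the gas phase stands at 19.0 kcal/mol above the minimum at the reactant end of the path; C7-O8 is 2.51 Å long (bond order 0.02), S1-C3 is 2.67 Å long (0.11). At 97% of that stretch the path is not yet at its end: the energy there lies 11.0 kcal/mol above the minimum at the product end of the path. The step has an 8.0 kcal/mol reaction energy in electronic energy between the minima at the two ends of the path at B3LYP-D3(BJ)/def2-SVP in the gas phase. On the same geometries the more reliable ωB97M-V/def2-TZVP gives this step a reaction energy of +17.9 kcal/mol.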